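`CC(C)(C)O[C:5]1=[CH:2][C:6](=O)[CH2:9]1`

Start with what you can see on the drawing. The four-membered ring holds C5, C2, C6 and C9 in that order. C5 carries a tert-butoxy group through its oxygen, and a double bond joins it to C2. C2 bears a single hydrogen. C6 is a ketone carbon with its oxygen outside the ring. C9 is a methylene group, bonded to C5 on one side and to C6 on the other. Both ring neighbours of C9 therefore carry an oxygen: C5 through the ether link, C6 through the carbonyl. Here is the step to think through: `CC(C)(C)O[C:5]1=[CH:2][C:6](=O)[CH2:9]1>>CC(C)(C)O[C:5]([CH:2]=[C:6]=O)=[CH2:9]`.

The step drawn here, read from left to right, is an electrocyclic ring opening of a cyclobutenone to a vinylketene.

Which bond breaks? Compare the two drawings and you find C6-C9. The same drawings tell you the rest: C5-C9 rises to a double bond, C6-C2 rises to a double bond, and C2-C5 drops to a single bond.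

What should you expect from these structures alone? The forecaster pictured one concerted motion, with the methylene at C9 rotating outward as the bond stretched. The forecaster reasoned that the path would have one transition state and no intermediate, and it expected the path to run in one stage. The forecaster reasoned that such a ring opening would need heating. The forecaster thought that the tert-butoxy group would lower the barrier relative to an unsubstituted ring. It expected that effect to stay moderate because the oxygen would not sit on the breaking bond. The forecaster assumed that bond cleavage and rotation would go together. It expected the two ends of the path to lie nearly level in energy, so the transition state should sit roughly midway.

Now follow the path. What follows is electronic energy at B3LYP-D3(BJ)/def2-SVP in the gas phase wherever nothing else is named, with each barrier counted from the minimum at the reactant end of the path. The charges are IAO charges and the bond orders are of Wiberg's kind, in the IAO basis.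

Watch C6-C9, the bond that breaks. 49% into the stretch of the path in which the bonds change, the electronic energy at B3LYP-D3(BJ)/def2-SVP in the gas phase stands at 24.1 kcal/mol above the minimum at the reactant end of the path; C6-C9 is 2.09 Å long (bond order 0.49).

Where does the transition state lie? The transition state lies at 57% of the stretch of the path in which the bonds change. The blind forecast that the transition state would be central holds: judged by how far the bond change has come at the transition state, 60% (under 40% early, over 60% late), the transition state is central; the per cent of the stretch says where it lies on the way, which is another measure.

How high is it? The calculation gives a 28.0 kcal/mol barrier in electronic energy above the minimum at the reactant end of the path at ωB97M-V/def2-TZVP//B3LYP-D3(BJ)/def2-SVP in the gas phase. The path's own profile carries a 24.8 kcal/mol barrier in electronic energy above the minimum at the reactant end of the path at B3LYP-D3(BJ)/def2-SVP in the gas phase. The blind forecast of 28.0 kcal/mol for the barrier in electronic energy above the minimum at the reactant end of the path at B3LYP-D3(BJ)/def2-SVP in the gas phase lies 3.2 kcal/mol over the calculated value.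

And the shape of the path? The blind forecast that the path would run in one stage holds: the path runs in one stage.

Now return to C6-C9 and read on. 97% into the stretch of the path in which the bonds change, the electronic energy at B3LYP-D3(BJ)/def2-SVP in the gas phase stands at 15.7 kcal/mol above the minimum at the reactant end of the path; C6-C9 is 2.51 Å long (bond order 0.10). The point at 97% of that stretch is not the path's end: its energy stands 9.2 kcal/mol above the minimum at the product end of the path. The step carries a reaction energy in electronic energy between the minima at the two ends of the path at B3LYP-D3(BJ)/def2-SVP in the gas phase that comes to 6.5 kcal/mol. At this level, the step is more uphill than the forecaster's guess that the two ends would lie nearly level.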